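Begin with what stands on the reacting atoms. In `[N-:7]=[N+:3]=[CH:4]c1ccccc1` a phenyl ring sits on C4, the carbon end of the diazo unit, which runs on through N3 to N7. In `[CH:8]#[C:9]COC(F)(F)F` the triple bond joins C8, which carries a hydrogen, to C9, which carries a methylene group bearing a trifluoromethoxy group. The step as drawn is `c1ccc([CH:4]=[N+:3]=[N-:7])cc1.FC(F)(F)OC[C:9]#[CH:8]>>FC(F)(F)OC[C:9]1=[CH:8][N:7]=[N:3][C@@H:4]1c1ccccc1`. The step drawn here, read from left to right, is a 1,3-dipolar cycloaddition of a diazo compound to an alkyne. Two bonds form, C4-C9 and N7-C8. C4-N3 drops to a single bond, C8-C9 drops from a triple to a double bond, and a ring of five atoms closes.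

What could one say from these structures alone? The forecaster reasoned that the phenyl ring would spread out the frontier orbitals of the dipole and make C4 less nucleophilic. It reasoned that the trifluoromethoxymethyl group would act only inductively through one saturated carbon, so that the alkyne would stay a weak electron-poor partner. The forecaster expected a concerted barrier above those of strongly activated alkynes from this mismatch on both sides. The forecaster reasoned that gaining two sigma bonds at the expense of weak pi bonds would make the step strongly exothermic. It thought that the lost conjugation of the phenyl ring with C4 would temper this somewhat.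

A sceptic first asks what a barrier is counted in. Here, energies are given in electronic energy at ωB97M-V/def2-TZVP//B3LYP-D3(BJ)/def2-SVP in the gas phase and a barrier is counted from the separated molecules, unless something else is named. On that footing the calculation gives a barrier of 12.2 kcal/mol in electronic energy above the separated molecules at ωB97M-V/def2-TZVP//B3LYP-D3(BJ)/def2-SVP in the gas phase. The blind forecast of 16.0 kcal/mol for the barrier in electronic energy above the separated molecules at ωB97M-V/def2-TZVP//B3LYP-D3(BJ)/def2-SVP in the gas phase lies 3.8 kcal/mol over the calculated value.

Is that bare number the whole answer? Counting zero-point energy brings a barrier of 13.3 kcal/mol in electronic energy with zero-point energy above the separated molecules at ωB97M-V/def2-TZVP//B3LYP-D3(BJ)/def2-SVP in the gas phase. Enthalpy stands at a barrier of 12.8 kcal/mol in enthalpy above the separated molecules at ωB97M-V/def2-TZVP//B3LYP-D3(BJ)/def2-SVP in the gas phase. Going from electronic energy to enthalpy at B3LYP-D3(BJ)/def2-SVP in the gas phase moves the barrier, counted from the separated molecules, by 0.6 kcal/mol: the two values count as about the same.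

What about free energy? Its plain harmonic form comes to a barrier of 26.2 kcal/mol in free energy (harmonic, 1 atm) above the separated molecules at ωB97M-V/def2-TZVP//B3LYP-D3(BJ)/def2-SVP in the gas phase. Going from electronic energy to free energy (harmonic, 1 atm) at B3LYP-D3(BJ)/def2-SVP in the gas phase raises the barrier, counted from the separated molecules, by 14.0 kcal/mol. A separate treatment of the low modes yields a barrier of 27.4 kcal/mol in free energy (low modes after Grimme, 1 atm) above the separated molecules at ωB97M-V/def2-TZVP//B3LYP-D3(BJ)/def2-SVP in the gas phase.

One choice remains open. The standard state of a dissolved species is the reference concentration to which its free energy refers, in place of a reference pressure. Harmonic modes with that reference give a barrier of 24.3 kcal/mol in free energy (harmonic, 1 M) above the separated molecules at ωB97M-V/def2-TZVP//B3LYP-D3(BJ)/def2-SVP in the gas phase. The separate low-mode treatment with the same reference gives a barrier of 25.5 kcal/mol in free energy (low modes after Grimme, 1 M) above the separated molecules at ωB97M-V/def2-TZVP//B3LYP-D3(BJ)/def2-SVP in the gas phase. Going from electronic energy to free energy (low modes after Grimme, 1 M) at B3LYP-D3(BJ)/def2-SVP in the gas phase raises the barrier, counted from the separated molecules, by 13.3 kcal/mol.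

Where does the step lead? The path ends with a reaction energy of -49.0 kcal/mol in electronic energy between the minima at the two ends of the path at ωB97M-V/def2-TZVP//B3LYP-D3(BJ)/def2-SVP in the gas phase. The geometry method gives a reaction energy of -44.5 kcal/mol in electronic energy between the minima at the two ends of the path at B3LYP-D3(BJ)/def2-SVP in the gas phase. The two sides have a reaction energy of -55.6 kcal/mol in electronic energy between the separate, relaxed molecules of the two sides at ωB97M-V/def2-TZVP//B3LYP-D3(BJ)/def2-SVP in the gas phase. The blind forecast of -41.0 kcal/mol for the reaction energy in electronic energy between the separate, relaxed molecules of the two sides at ωB97M-V/def2-TZVP//B3LYP-D3(BJ)/def2-SVP in the gas phase lies 14.6 kcal/mol over the calculated value.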